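`C[C:5](C)=[C:6](N)[C:2](=[O:7])[NH2:8]`

Two bonds carry this step: C5-N8 forms and C2-N8 breaks. The amino group N8 of the amide leaves the carbonyl carbon C2 and ends on C5, the carbon that bears the two methyl groups.

What does that make of the reactant `C[C:5](C)=[C:6](N)[C:2](=[O:7])[NH2:8]`? As drawn, C5 and C6 are joined by a double bond, C6 carries an amino group of its own, and C2 holds both O7 and N8. In the product `C[C:5](C)([C:6](N)=[C:2]=[O:7])[NH2:8]`, C6-C5 drops to a single bond and C2-C6 rises to a double bond. C2 now has only two neighbours, C6 and O7, with a double bond drawn to each.

Which atoms have to come together at the saddle point? N8 must reach C5 while still attached to C2, and C6 links these two carbons. At the transition state N8, C2, C6 and C5 form a ring of four atoms. O7 stands outside that ring, attached to C2.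

How high is the barrier of such a migration, and where does the product lie against the reactant? One convention comes ahead of the energies: what follows is electronic energy at B3LYP-D3(BJ)/def2-SVP in the gas phase wherever nothing else is named, with each barrier counted from the minimum at the reactant end of the path. The saddle point and both minima were optimised at B3LYP-D3(BJ)/def2-SVP. For the climb from the reactant minimum the calculation finds a barrier in electronic energy above the minimum at the reactant end of the path at B3LYP-D3(BJ)/def2-SVP in the gas phase that comes to 61.5 kcal/mol. The product end of the path stands at a 32.9 kcal/mol reaction energy in electronic energy between the minima at the two ends of the path at B3LYP-D3(BJ)/def2-SVP in the gas phase.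

What does the neighbouring level give, named alike but for the dispersion term? A single point on each of the three structures yields a barrier in electronic energy above the minimum at the reactant end of the path at B3LYP/def2-SVP//B3LYP-D3(BJ)/def2-SVP in the gas phase that comes to 61.6 kcal/mol. As for the difference, in electronic energy in the gas phase, the change from B3LYP-D3(BJ)/def2-SVP to B3LYP/def2-SVP//B3LYP-D3(BJ)/def2-SVP moves the barrier, counted from the minimum at the reactant end of the path, by 0.1 kcal/mol, which counts as about the same. Between the two minima this level has a 33.3 kcal/mol reaction energy in electronic energy between the minima at the two ends of the path at B3LYP/def2-SVP//B3LYP-D3(BJ)/def2-SVP in the gas phase.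

What remains is the level that differs in both parts of its name. Here the single points lead to a barrier in electronic energy above the minimum at the reactant end of the path at ωB97M-V/def2-TZVP//B3LYP-D3(BJ)/def2-SVP in the gas phase that comes to 61.6 kcal/mol. Set against the geometry's own level, in electronic energy in the gas phase, the change from B3LYP-D3(BJ)/def2-SVP to ωB97M-V/def2-TZVP//B3LYP-D3(BJ)/def2-SVP moves the barrier, counted from the minimum at the reactant end of the path, by 0.1 kcal/mol, which counts as about the same. And the reaction energy? The two ends of the path are separated by a 29.3 kcal/mol reaction energy in electronic energy between the minima at the two ends of the path at ωB97M-V/def2-TZVP//B3LYP-D3(BJ)/def2-SVP in the gas phase.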